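The two partners are `C[CH:5]=[O:3]` and `[H]/[N:7]=[C:9](/C)O`. In the aldehyde, C5 carries a methyl group and a hydrogen and is doubly bonded to O3. In the other partner, C9 carries a methyl group and a hydroxyl group and is doubly bonded to N7, which bears one hydrogen. The product `CC1NC(C)(O)O1` is a ring of four atoms.

Which bonds must change? N7-C5 forms and C9-O3 forms. C5-O3 drops to a single bond, and C9-N7 drops to a single bond. Nothing in the heavy-atom skeleton is broken, and the reacting atoms form a ring of four atoms at the transition state.

What would one expect from the structures alone? The forecaster reasoned that an even closure of two double bonds into a ring of four would be disfavoured, so the path should be polar and uneven. It reasoned that the lone pair on N7 should be the best nucleophile present and that C5 should be the best electrophile. The forecaster pictured O3 taking up negative charge while the hydroxyl group on C9 would support the positive end. The charged O3 was then expected to swing onto C9 in a distinct closing phase, so the profile should run in two stages. The forecaster thought that the small ring, the loss of the carbonyl double bond and the absence of any solvent should all push the barrier up. It expected the transition state to be central.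

Two conventions are needed for what comes next. For the energies, unless something else is named, an energy here is an electronic energy at B3LYP-D3(BJ)/def2-SVP in the gas phase, and a barrier is counted from the complex of the two partners. For the bonds, bond orders are Wiberg bond orders in the IAO basis.

Where do the two new bonds stand on the way up to the top? The thing to look at is the distance between N7 and C5 set beside that between C9 and O3: 49% into the stretch of the path in which the bonds change, the electronic energy at B3LYP-D3(BJ)/def2-SVP in the gas phase stands at 39.2 kcal/mol above the complex of the two partners; N7-C5 is 1.63 Å long (bond order 0.66), C9-O3 is 2.29 Å long (0.08).

Where is the top itself? The calculation finds that the transition state lies at 57% of the stretch of the path in which the bonds change. On its position: the blind forecast that the transition state would be central holds: judged by how far the bond changes have come, the transition state is central.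

How high is it? The calculation gives a barrier of 41.4 kcal/mol in electronic energy above the complex of the two partners at B3LYP-D3(BJ)/def2-SVP in the gas phase. A second level on the same geometry gives a barrier of 41.0 kcal/mol in electronic energy above the complex of the two partners at ωB97M-V/def2-TZVP//B3LYP-D3(BJ)/def2-SVP in the gas phase. On the height: the blind forecast of 40.0 kcal/mol for the barrier in electronic energy above the complex of the two partners at B3LYP-D3(BJ)/def2-SVP in the gas phase came out 1.4 kcal/mol too low, which counts as a hit.

What does the ring look like beyond the top? The contact to watch now is the one between O3 and C9: 75% into the stretch of the path in which the bonds change, the electronic energy at B3LYP-D3(BJ)/def2-SVP in the gas phase stands at 35.6 kcal/mol above the complex of the two partners; N7-C5 is 1.48 Å long (bond order 0.94), C9-O3 is 1.92 Å long (0.53).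

Do the two bonds change one after the other? On the sequence: the blind forecast that N7-C5 would change before C9-O3 along the path holds: along the path N7-C5 changes before C9-O3.

Is there a separate closing phase? On the shape of the profile: the forecast that the path would run in two stages does not hold: the path runs in one stage.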